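A: In `Cl[C:3]#[N+:4][O-:8].CC(=O)[C:7]1=[CH:2]CCCC1>>CC(=O)[C@@:7]12CCCC[C@@H:2]1[C:3](Cl)=[N:4][O:8]2`, which bonds have to be made and which have to break?

B: Two bonds have to be made, C3-C2 and O8-C7. As drawn, from left to right, this step is a 1,3-dipolar cycloaddition of a nitrile oxide to an alkene. On the left stands the nitrile oxide: C3 carries a chlorine atom and is triple-bonded to N4, which bears the formal positive charge, and N4 is bonded in turn to O8, which bears the formal negative charge. Its partner is a cyclohexene, a six-membered carbon ring with its double bond between C2 and C7. C7 carries the acetyl group and C2 carries one hydrogen; the other four ring atoms are methylene groups. On the right stands a single fused molecule of two rings, with no formal charges. C3 now binds C2, O8 now binds C7, and a new five-membered ring runs through C7, C2, C3, N4 and O8, sharing the C2-C7 edge with the six-membered ring. No pair of bonded atoms comes apart in this step. C3-N4 is drawn as a double bond on this side, and C2-C7 drops to a single bond. Both C2 and C7 are drawn as stereocentres in the product.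

One set of geometries, optimised at B3LYP-D3(BJ)/def2-SVP, serves both levels; each reaction energy is taken between the separate, relaxed molecules of the two sides; the comparison is of electronic energies in the gas phase. At B3LYP/def2-SVP this step's reaction energy is -43.4 kcal/mol; at B3LYP-D3(BJ)/def2-SVP it is -51.8 kcal/mol; that is a shift of -8.4 kcal/mol. In this class, with 1,539 steps counted, the median shift is -7.3 kcal/mol and eight of ten fall between -8.8 kcal/mol and -5.9 kcal/mol; among those counted, this step lies inside that span. Given a further step of the class, the class's rule gives that step's reaction energy at B3LYP-D3(BJ)/def2-SVP as the one at B3LYP/def2-SVP less 7.3 kcal/mol, with a margin of 1.5 kcal/mol, that span's farthest reach from its median; the margin tells how well the one level can stand in for the other in this class, not how accurate either is. For this step the rule yields -43.4 kcal/mol less 7.3 kcal/mol, that is -50.7 kcal/mol; the value computed at B3LYP-D3(BJ)/def2-SVP is -51.8 kcal/mol; the difference, 1.1 kcal/mol, is inside the margin. B3LYP-D3(BJ)/def2-SVP puts this step's reaction energy too high: on the same geometries ωB97M-V/def2-TZVP gives -60.2 kcal/mol.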